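`Br[C:7]([CH:5]=[CH2:4])=[CH2:9].O=C[CH:1]=[CH2:2]`

Six atoms make up the ring in which the bonds change: C1 and C2 of `[CH2:2]=[CH:1]C=O`, and C4, C5, C7 and C9 of `[CH2:4]=[CH:5][C:7](=[CH2:9])Br`. C4-C1 forms and C9-C2 forms. C5-C7 rises to a double bond, while C4-C5, C7-C9 and C1-C2 each drop to a single bond. The diene is s-cis at the transition state, the approach is endo, and the product is `O=C[C@H:1]1[CH2:4][CH:5]=[C:7](Br)[CH2:9][CH2:2]1`, a cyclohexene that bears bromine on C7 and the aldehyde group on C1.

How high is the barrier of this one saddle point? The question needs a convention, and here barriers are counted from the separated molecules; unless something else is named they are given in electronic energy, in the gas phase, at ωB97M-V/def2-TZVP//B3LYP-D3(BJ)/def2-SVP. Under that convention the computed climb is a 16.9 kcal/mol barrier in electronic energy above the separated molecules at ωB97M-V/def2-TZVP//B3LYP-D3(BJ)/def2-SVP in the gas phase.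

What does the zero-point energy do to this number? With it included, the saddle point stands as an 18.8 kcal/mol barrier in electronic energy with zero-point energy above the separated molecules at ωB97M-V/def2-TZVP//B3LYP-D3(BJ)/def2-SVP in the gas phase.

And the enthalpy? The thermal terms lead to an 18.0 kcal/mol barrier in enthalpy above the separated molecules at ωB97M-V/def2-TZVP//B3LYP-D3(BJ)/def2-SVP in the gas phase.

How large is the step to free energy? According to the frequencies, going from electronic energy to free energy (harmonic, 1 atm) at B3LYP-D3(BJ)/def2-SVP in the gas phase raises the barrier, counted from the separated molecules, by 14.8 kcal/mol. The result for the harmonic treatment is a 31.7 kcal/mol barrier in free energy (harmonic, 1 atm) above the separated molecules at ωB97M-V/def2-TZVP//B3LYP-D3(BJ)/def2-SVP in the gas phase.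

Do the softest vibrations matter? In the treatment after Grimme the entropy of every vibration is placed between that of a harmonic oscillator and that of a free rotor, moving toward the rotor as the vibration gets softer, while zero-point energy and enthalpy remain harmonic. Treated this way, the same saddle point appears as a 32.1 kcal/mol barrier in free energy (low modes after Grimme, 1 atm) above the separated molecules at ωB97M-V/def2-TZVP//B3LYP-D3(BJ)/def2-SVP in the gas phase.

What does the standard state change? Back with the harmonic entropies, the other standard state yields a 29.8 kcal/mol barrier in free energy (harmonic, 1 M) above the separated molecules at ωB97M-V/def2-TZVP//B3LYP-D3(BJ)/def2-SVP in the gas phase. With the soft modes treated after Grimme it is a 30.2 kcal/mol barrier in free energy (low modes after Grimme, 1 M) above the separated molecules at ωB97M-V/def2-TZVP//B3LYP-D3(BJ)/def2-SVP in the gas phase.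

From where else can the count start? The two molecules form a complex on their way to the saddle point, and that complex is a zero of its own. Counted from it, the calculation finds a 15.6 kcal/mol barrier in electronic energy above the complex of the two partners at ωB97M-V/def2-TZVP//B3LYP-D3(BJ)/def2-SVP in the gas phase.

What becomes of the free energy from this second zero? The harmonic value is a 20.3 kcal/mol barrier in free energy (harmonic, 1 M) above the complex of the two partners at ωB97M-V/def2-TZVP//B3LYP-D3(BJ)/def2-SVP in the gas phase.

How far apart do the two zeros lie where the geometry itself was optimised? There, the barrier in electronic energy at B3LYP-D3(BJ)/def2-SVP in the gas phase counted from the complex of the two partners and that counted from the separated molecules lie 0.3 kcal/mol apart, which counts as about the same. One caution: in a basis of this size each partner borrows the other's basis functions once the two are close, which lowers the complex and the transition state by a few kcal/mol against the separated molecules (basis-set superposition).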